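The azide `N#CC[N:1]=[N+:8]=[N-:4]` carries a cyanomethyl group on N1, the nitrogen at one end of its chain of three. N8 stands in the middle of that chain, and N4 at the other end bears no substituent. The alkene `[CH2:7]=[CH:2]C(=O)N(C)C` has two carbons of different kinds: C2 carries the dimethylamide group through its carbonyl carbon, and C7 is a plain methylene end. Either end of the azide can meet either end of the double bond, and the fork gives two isomeric rings. In `N#CC[N:1]=[N+:8]=[N-:4].CN(C)C(=O)[CH:2]=[CH2:7]>>CN(C)C(=O)[C@@H:2]1[N:1](CC#N)[N:8]=[N:4][CH2:7]1`, the new bonds are N1-C2 and N4-C7. The substituted carbon ends up on the substituted nitrogen, and the product is `CN(C)C(=O)[C@H]1CN=NN1CC#N`. In `N#CC[N:1]=[N+:8]=[N-:4].CN(C)C(=O)[CH:2]=[CH2:7]>>CN(C)C(=O)[C@@H:2]1[N:4]=[N:8][N:1](CC#N)[CH2:7]1`, the new bonds are N1-C7 and N4-C2. The substituted carbon now ends up on the terminal nitrogen, and the product is `CN(C)C(=O)[C@H:2]1[CH2:7][N:1](CC#N)[N:8]=[N:4]1`. On both paths two bonds form, C2-C7 drops to a single bond and N1-N8 drops to a single bond.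

From the structures, the forecaster reasoned that the azide would act as the electron-rich partner. It expected the filled orbital of the azide to meet the empty orbital of the alkene. The forecaster mistakenly placed that filled orbital's largest coefficient on the terminal nitrogen N4 (in an azide it lies on the substituted nitrogen, here N1), and held that the empty orbital should have its largest coefficient on the unsubstituted carbon C7. On that basis, the forecaster reasoned that matching these two coefficients would make N4-C7 the stronger interaction. The forecaster judged that this electronic matching would outweigh the contact of the amide group with the cyanomethyl group. The forecaster expected that the path joining C2 to N1 would have the lower barrier.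

Unless something else is named, an energy here is an electronic energy at ωB97M-V/def2-TZVP on geometries from B3LYP-D3(BJ)/def2-SVP in the gas phase, and a barrier is counted from the separated molecules. The blind forecast that the substituted carbon at substituted nitrogen path would have the lower barrier does not hold: the barrier in electronic energy above the separated molecules at ωB97M-V/def2-TZVP//B3LYP-D3(BJ)/def2-SVP in the gas phase on the substituted carbon at terminal nitrogen path, 12.9 kcal/mol, and that on the substituted carbon at substituted nitrogen path, 12.3 kcal/mol, are about the same.

What remains is the structure of the two saddle points. In both transition states the amide carbonyl group is s-cis to the reacting double bond beside it, and the reacting atoms of each form a ring of five atoms. By bond order is meant the Wiberg bond order in the IAO basis, at B3LYP-D3(BJ)/def2-SVP. The two new bonds of each ring can now be followed in turn. Starting with the pairing of C2 and N1, N1-C2 has covered 32% of the way to its product bond order at the transition state of the substituted carbon at substituted nitrogen path, and N4-C7 has covered 42% of the way to its product bond order. In the other ring, N1-C7 has covered 42% of the way to its product bond order at the transition state of the substituted carbon at terminal nitrogen path, and N4-C2 has covered 32% of the way to its product bond order. Placed on the reaction path, the transition state is early in both paths. Averaged over the new bonds, the two paths are about the same in the mean share of their change in bond order that the two forming bonds have made and the synchronicity, all at the transition state.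

The two barriers can then be set side by side: the barrier in electronic energy above the separated molecules at ωB97M-V/def2-TZVP//B3LYP-D3(BJ)/def2-SVP in the gas phase of the substituted carbon at substituted nitrogen path and that of the substituted carbon at terminal nitrogen path lie 0.6 kcal/mol apart, which counts as about the same. The substituted carbon at substituted nitrogen path and the substituted carbon at terminal nitrogen path lie too close to name a winner. The two product rings come next, and for them the reaction energy in electronic energy between the separate, relaxed molecules of the two sides at ωB97M-V/def2-TZVP//B3LYP-D3(BJ)/def2-SVP in the gas phase on the substituted carbon at terminal nitrogen path, -35.0 kcal/mol, and that on the substituted carbon at substituted nitrogen path, -34.0 kcal/mol, are about the same. A second pair of barriers comes from the method that supplied the geometries: the barrier in electronic energy above the separated molecules at B3LYP-D3(BJ)/def2-SVP in the gas phase on the substituted carbon at terminal nitrogen path, 7.5 kcal/mol, is higher than that on the substituted carbon at substituted nitrogen path, 5.7 kcal/mol.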